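I am looking at the step `CO[B:7](OC)[C@@H:2]1[CH:8]=[CH:1][CH:6]=[C:9]1c1ccco1>>CO[B:7](OC)[C@H:8]1[CH:2]=[C:9](c2ccco2)[CH:6]=[CH:1]1`: which bonds change, and how far does its barrier depend on the way it is calculated?

B7-C8 has to form and B7-C2 has to break. As drawn, from left to right, this step is a [1,5]-sigmatropic shift of a boryl group around a cyclopentadiene ring. In the reactant the ring holds five carbons, running C2, C8, C1, C6, C9 and back to C2. C2 is its one saturated carbon, with four single bonds: to C8, to C9, to a hydrogen and to B7. B7 has three bonds, to C2 and to the oxygens of two methoxy groups. The ring's double bonds lie between C8 and C1 and between C6 and C9, and a single bond joins C1 to C6. C8, C1 and C6 each bear one hydrogen. C9 bears no hydrogen; its substituent is a furan ring, attached through the furan carbon next to the furan oxygen. Of the two ring neighbours of C2, the one that receives B7 is C8, and the other is the furan-bearing C9. In the product C8 is the saturated carbon, bearing B7 and its hydrogen, and C2 bears one hydrogen and no boron. C2-C9 rises to a double bond, C1-C6 rises to a double bond, C8-C1 drops to a single bond and C6-C9 drops to a single bond.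

On geometries from B3LYP-D3(BJ)/def2-SVP throughout: electronic energies in the gas phase, with barriers from the reactant at its lowest located minimum. From M06-2X/def2-TZVP to ωB97M-V/def2-TZVP this step's barrier goes from 16.0 kcal/mol to 17.1 kcal/mol: by +1.1 kcal/mol. The 61 steps of its class computed alike show +0.7 kcal/mol in the median for that change, eight of ten between 0.0 kcal/mol and +1.3 kcal/mol: this step lies inside that span. For a next step of this class computed alike, add the class's median to its barrier at M06-2X/def2-TZVP and allow 0.7 kcal/mol either way for the barrier at ωB97M-V/def2-TZVP: of the steps counted, eight of ten or more bear that out. Two distances for this step: 1.1 kcal/mol between its barriers at M06-2X/def2-TZVP and at ωB97M-V/def2-TZVP as they stand, 0.4 kcal/mol once the median is added (16.7 kcal/mol): the latter is within the allowance. None of the 61 steps counted is this step.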